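Start with what the drawing shows. In `CC(=O)[N-:6][N+:7](C)=[CH2:4]` the methylene carbon C4 is doubly bonded to N7, which bears a methyl group and a formal positive charge. Its neighbour N6 bears the formal negative charge and an acetyl group. In `N#CC[CH:5]=[CH2:3]` the terminal methylene C3 is doubly bonded to C5, and C5 carries a methylene group that ends in a cyano group. The product is `CC(=O)[N:6]1[N:7](C)[CH2:4][C@@H:5](CC#N)[CH2:3]1`, a five-membered ring as drawn. To reach it, C4-C5 forms and N6-C3 forms. C4-N7 drops to a single bond, and C5-C3 drops to a single bond. The cyanomethyl group ends up on C5, next to C4, and the acetyl group stays on N6, next to C3. The saddle point located for this step has the exo shape.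

What has to be known before any height is quoted? A barrier is a barrier at some level, from some zero. The convention of this text is this: barriers are counted from the separated molecules; unless something else is named they are given in electronic energy, in the gas phase, at B3LYP-D3(BJ)/def2-SVP. The saddle point and the minima on both sides were optimised at that level; every other level named below is a single point on those structures.

How far does the number depend on the level that evaluates it? Which way does each change of level take it, and by how much? Keep the name of the level and change only its basis set: in electronic energy in the gas phase, the change from B3LYP-D3(BJ)/def2-SVP to B3LYP-D3(BJ)/def2-TZVP//B3LYP-D3(BJ)/def2-SVP raises the barrier, counted from the separated molecules, by 3.8 kcal/mol. Then take the other levels one after another. For the next one, in electronic energy in the gas phase, the change from B3LYP-D3(BJ)/def2-SVP to M06-2X/def2-TZVP//B3LYP-D3(BJ)/def2-SVP raises the barrier, counted from the separated molecules, by 5.6 kcal/mol. Going on, in electronic energy in the gas phase, the change from B3LYP-D3(BJ)/def2-SVP to ωB97M-V/def2-TZVP//B3LYP-D3(BJ)/def2-SVP raises the barrier, counted from the separated molecules, by 5.5 kcal/mol. And for the remaining one, in electronic energy in the gas phase, the change from B3LYP-D3(BJ)/def2-SVP to ωB97X-D/def2-TZVP//B3LYP-D3(BJ)/def2-SVP raises the barrier, counted from the separated molecules, by 6.0 kcal/mol.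

A sceptic then asks for the heights themselves, in the same order. As for these, with the saddle point and the minima on both sides kept as optimised at B3LYP-D3(BJ)/def2-SVP, the barrier in electronic energy above the separated molecules in the gas phase comes to 6.1 kcal/mol at B3LYP-D3(BJ)/def2-SVP, 9.9 kcal/mol at B3LYP-D3(BJ)/def2-TZVP, 11.7 kcal/mol at M06-2X/def2-TZVP, 11.6 kcal/mol at ωB97M-V/def2-TZVP and 12.1 kcal/mol at ωB97X-D/def2-TZVP.

What of the other side of the step? How does the ring compare in energy with the two separate molecules? The geometry's own level yields a reaction energy in electronic energy between the separate, relaxed molecules of the two sides at B3LYP-D3(BJ)/def2-SVP in the gas phase that comes to -47.6 kcal/mol. The second level in the series has a reaction energy in electronic energy between the separate, relaxed molecules of the two sides at B3LYP-D3(BJ)/def2-TZVP//B3LYP-D3(BJ)/def2-SVP in the gas phase that comes to -39.3 kcal/mol. Third in the series stands a reaction energy in electronic energy between the separate, relaxed molecules of the two sides at M06-2X/def2-TZVP//B3LYP-D3(BJ)/def2-SVP in the gas phase that comes to -46.5 kcal/mol. After it comes a reaction energy in electronic energy between the separate, relaxed molecules of the two sides at ωB97M-V/def2-TZVP//B3LYP-D3(BJ)/def2-SVP in the gas phase that comes to -48.8 kcal/mol. The series closes with a reaction energy in electronic energy between the separate, relaxed molecules of the two sides at ωB97X-D/def2-TZVP//B3LYP-D3(BJ)/def2-SVP in the gas phase that comes to -48.6 kcal/mol.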